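Which groups sit at the reacting atoms? You can read them off the reaction as drawn: `CS[C:6](=[S:4])[O:1][C@@H:7](C)[CH2:2]C#N>>CS[C:6]([SH:4])=[O:1].C/[CH:7]=[CH:2]/C#N`. As drawn, from left to right, this step is a Chugaev elimination.

Start at C6, the carbon of the thiocarbonyl group. It has three neighbours: a methylthio group, the doubly bonded sulfur S4 and the singly bonded oxygen O1. O1 is bonded to C7, a stereocentre as drawn, which carries a methyl group and one hydrogen. Next to C7 stands C2, a methylene carbon that bears the cyano group and the named hydrogen H2. You are looking at one molecule, `CS[C:6](=[S:4])[O:1][C@@H:7](C)[CH2:2]C#N`, with a chain of atoms running from S4 through C6, O1, C7 and C2 to H2.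

What has to change? Take the hydrogen. The H2-C2 bond breaks and the H2-S4 bond forms. The C7-O1 bond breaks as well, and this parts the one molecule into two. C2-C7 rises to a double bond. O1-C6 rises to a double bond, and C6-S4 drops to a single bond. The methylthio group, the methyl group and the cyano group stand outside this list of changing bonds.

How many atoms take part? Six: H2, S4, C6, O1, C7 and C2. At the saddle point these reacting atoms form a ring of six atoms.

And what comes out? You get two molecules, `CS[C:6]([SH:4])=[O:1]` and `C/[CH:7]=[CH:2]/C#N`. S4 now bears the former H2, O1 is the carbonyl oxygen on C6, and the alkene carbons are C7, with the methyl group, and C2, with the cyano group.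

Both barriers are electronic energies in the gas phase, counted from the reactant at its lowest located minimum, on geometries from B3LYP-D3(BJ)/def2-SVP. This step's barrier reads 36.0 kcal/mol at B3LYP-D3(BJ)/def2-SVP and 34.6 kcal/mol at B3LYP-D3(BJ)/def2-TZVP, a move by -1.4 kcal/mol. The class's own record, 105 steps computed alike: a median move of -1.6 kcal/mol, eight of ten from -2.3 kcal/mol to -1.0 kcal/mol: this step lies inside that span. A next step of this class computed alike: its barrier at B3LYP-D3(BJ)/def2-SVP plus the class's median, give or take 0.7 kcal/mol, is what to expect at B3LYP-D3(BJ)/def2-TZVP: it held in eight of ten or more of these steps. This step's own sum, 34.4 kcal/mol, misses its barrier at B3LYP-D3(BJ)/def2-TZVP by 0.2 kcal/mol: within the allowance; taken as it is, the barrier at B3LYP-D3(BJ)/def2-SVP misses that at B3LYP-D3(BJ)/def2-TZVP by 1.4 kcal/mol; this step is one of the 105 steps counted.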